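`C[C:5](C)=[CH:10]F.Fc1ccc([C:8](=[O:4])[O:6][OH:7])cc1>>C[C:5]1(C)[C@H:10](F)[O:7]1.Fc1ccc([C:8]([OH:4])=[O:6])cc1`

`C[C:5](C)=[CH:10]Br.Fc1ccc([C:8](=[O:4])[O:6][OH:7])cc1>>C[C:5]1(C)[C@@H:10](Br)[O:7]1.Fc1ccc([C:8]([OH:4])=[O:6])cc1`

The pair shown is made of two reactions of a single class: from left to right as drawn, an epoxidation of an alkene by a peracid (the Prilezhaev reaction) each time.

Same in both reactions: the peracid on the left-hand side, an aryl ring with a fluorine para to C8. C8 has a double bond to O4 and a single bond to O6, O6 is bound to O7, and O7 carries H7. That ring fluorine belongs to the peracid in both reactions and is not the group that varies. Also shared is the carboxylic acid on the right-hand side, with the former H7 on O4 and a double bond from C8 to O6.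

The other left-hand partner is an alkene: C5 bears two methyl groups, and C10 bears one hydrogen and a halogen. In the fluoro member that halogen is fluorine, in the bromo member bromine. The other right-hand product is an epoxide, a three-membered ring with one oxygen.

The right-hand side has three bonds that the left-hand side lacks: C5-O7, C10-O7 and H7-O4. Two are gone: O7-H7 and O7-O6. C5-C10 drops to a single bond, C8-O4 drops to a single bond, and O6-C8 rises to a double bond.

The one changed group is the halogen on C10. On the left-hand side it stands on an alkene carbon, on the right-hand side on a ring carbon of the epoxide: each time directly on an atom whose bonds change.

Right-hand side less left-hand side, taken between the separate, relaxed molecules of the two sides: that is either member's reaction energy; the same structures, those optimised in the gas phase, are used in both media; a difference of 1.0 kcal/mol or less is too close to call; above that, the lower reaction energy is the more negative or less positive one; only the medium changes; the reaction energies stay electronic and at B3LYP-D3(BJ)/def2-SVP.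

The fluoro member's reaction energy in the gas phase amounts to -56.3 kcal/mol, the bromo member's to -51.2 kcal/mol: the fluoro member is lower in reaction energy by 5.1 kcal/mol.

In a conductor-like polarizable continuum model of toluene, -57.9 kcal/mol is computed as the reaction energy of the fluoro member, -52.8 kcal/mol as that of the bromo member, so that the fluoro member lies 5.1 kcal/mol lower.

Subtracting the fluoro member's reaction energy from the bromo member's gives the energy of a formal exchange: the bromo member's reaction forwards, the fluoro member's backwards.

On going from the gas phase to the conductor-like model of toluene the reaction energy of the fluoro member shifts by -1.6 kcal/mol, the one of the bromo member by -1.6 kcal/mol; the difference is +5.1 kcal/mol both times: unchanged to the tenth.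

From 412 reactions of this class 570 pairs were formed and counted: a pair's difference changes by a median of 0.2 kcal/mol, against 1.5 kcal/mol for a reaction energy alone, both as sizes; in eight pairs out of ten the change is 0.5 kcal/mol or less; of 314 pairs with a lower member in the gas phase, that member is still the lower in the conductor-like model of toluene in 302, the other one in none, and the call is too close in 12; that count includes this pair.

On a further pair from this class, take the difference as it stands in the gas phase and use that value in the conductor-like model of toluene: eight pairs out of ten stay within 0.5 kcal/mol; of the 314 ranked pairs the ranking survives in 302; the 0.2 kcal/mol of a difference compares with 1.5 kcal/mol for a reaction energy on its own: at least double; the 0.5 kcal/mol reflects how the differences scatter, not how accurate the continuum model is.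

In this pair the difference is the same to the tenth at both settings, within the rule's 0.5 kcal/mol; the ranking is the same both times: the fluoro member lies lower in the gas phase and in the conductor-like model of toluene.

How often such an estimate holds was counted on some computed cases of the class; for further cases it may hold less often.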